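The forecaster reasoned from `[N-:2]=[N+:1]=[O:3].CCO[CH:4]=[C:9](C)C>>CCO[C@H:4]1[O:3][N:1]=[N:2][C:9]1(C)C` that the polarity of the two partners should decide the geometry of this step. As drawn, from left to right, this step is a 1,3-dipolar cycloaddition of nitrous oxide to an alkene. Partner A is `[N-:2]=[N+:1]=[O:3]`, which bears N1, N2 and O3, and partner B is `CCO[CH:4]=[C:9](C)C`, which bears C4 and C9.

Read off the drawing, C4 carries the ethoxy group and a hydrogen, and C9 carries two methyl groups. Partner A is a chain of three atoms with N1 in the middle, N2 at one end and O3 at the other. Two bonds form, O3-C4 and N2-C9, and they close a five-membered ring of O3, N1, N2, C9 and C4. C4-C9 drops to a single bond, and so does O3-N1. The ring of the product holds a double bond between N1 and N2.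

The forecaster reasoned that the oxygen of the ethoxy group would push electron density onto C9, the carbon remote from it. It reasoned that the two methyl groups on C9 would add to this push, which is probably mistaken, as they tend to push the π electron density the other way, towards C4. C4 was thought to be the site that could carry positive charge, with the adjacent oxygen helping. Partner A was expected to be electrophilic at N2 and only weakly nucleophilic at O3. The forecaster expected N2 to attack C9 first and O3 to close onto C4 later. The forecaster concluded that N2-C9 should be clearly the shorter of the two new bonds at the transition state, with O3-C4 much longer.

Partner A should be a very stable molecule that is reluctant to bend, and bending it should cost a lot of energy at the transition state. The forecaster expected the alkene to help through good orbital matching. It reasoned that the two methyl groups would get in the way at the very carbon that had to bond first. The forecaster guessed a barrier above the complex of the two partners from the balance of these effects. The forecaster expected the ring closure to release a lot of energy, so the transition state should not be late. The forecaster judged that partly formed bonds and a partly bent partner A would make the transition state central.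

Now the calculation, which starts at the complex of the two partners and ends at the ring. The path runs in one stage. The climb comes next. Energies are given in electronic energy at ωB97X-D/def2-TZVP//B3LYP-D3(BJ)/def2-SVP in the gas phase and a barrier is counted from the complex of the two partners, unless something else is named. In the calculation, keeping the structures of the saddle point and of the minima on both sides as B3LYP-D3(BJ)/def2-SVP gave them, the barrier in electronic energy above the complex of the two partners in the gas phase is 25.1 kcal/mol at B3LYP-D3(BJ)/def2-SVP, 29.6 kcal/mol at M06-2X/6-311+G(d,p), 29.1 kcal/mol at M06-2X/6-31G(d), 25.7 kcal/mol at PBE0-D3(BJ)/def2-SVP and 31.5 kcal/mol at ωB97X-D/def2-TZVP. The blind forecast of 27.0 kcal/mol for the barrier in electronic energy above the complex of the two partners at ωB97X-D/def2-TZVP//B3LYP-D3(BJ)/def2-SVP in the gas phase was 4.5 kcal/mol too low.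

For the whole step the calculation has a reaction energy that comes to -9.5 kcal/mol in electronic energy between the minima at the two ends of the path at ωB97X-D/def2-TZVP//B3LYP-D3(BJ)/def2-SVP in the gas phase. Reshaping the two partners for the saddle point has its price. The electronic distortion energy of partner A at B3LYP-D3(BJ)/def2-SVP in the gas phase, 36.4 kcal/mol, is larger than that of partner B, 10.5 kcal/mol. Against that stands an electronic interaction energy of -27.0 kcal/mol between the two distorted partners at the transition state at B3LYP-D3(BJ)/def2-SVP in the gas phase.

Then comes the geometry of the saddle point, one new bond at a time. The oxygen side of the ring has an O3-C4 distance of 2.22 Å at the transition state, to be read beside an O3-C4 distance of 1.42 Å at the product end of the path. The blind forecast of 2.40 Å for O3-C4 at the transition state was 0.18 Å too long. The nitrogen side has an N2-C9 distance of 2.00 Å, to be read beside an N2-C9 distance of 1.49 Å at the product end of the path. The blind forecast of 2.05 Å for N2-C9 at the transition state was 0.05 Å too long, which counts as a hit.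

For the state of the bonds, bond orders are Wiberg bond orders in the IAO basis and charges are IAO charges, at B3LYP-D3(BJ)/def2-SVP. The saddle point carries an O3-C4 bond order of 0.25 at the transition state and an N2-C9 bond order of 0.43. The bonds already in place show an O3-N1 bond order of 1.36, a C4-C9 bond order of 1.37 and an N2-N1 bond order of 2.07. O3-C4 stands at 27% of its change in bond order, and N2-C9 stands at 46% of its change in bond order. At the transition state, N2-C9 is further along than O3-C4. The two forming bonds have made 36% of their change in bond order on average at the transition state. The blind forecast that the transition state would be central does not hold: the transition state is early.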